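Which bonds have to be made and broken in `C[S@:7](=O)[O:3][CH2:6][C:2]#[C:1]C1CC1>>C[S@:7](=O)(=[O:3])[C:1](C1CC1)=[C:2]=[CH2:6]`, and what do the molecules on its two sides carry at the reacting atoms?

The step drawn here, read from left to right, is a [2,3] rearrangement of a propargyl sulfinate to an allenyl sulfone.

The bond to be made is C1-S7, and the bond to be broken is C6-O3. The reactant is a methyl sulfinate ester. Its S7 carries a methyl group, one doubly bonded oxygen and the singly bonded O3, and O3 is attached to the methylene carbon C6, which bears two hydrogens. C6 is attached to C2, and C2 is joined by a triple bond to C1. C1 bears a cyclopropyl group, a ring of three carbons, and no hydrogen. The product is a methyl sulfone with an allene chain on sulfur. Its S7 carries the methyl group, two doubly bonded oxygens, one of them O3, and the carbon C1. C1 bears the cyclopropyl group and is doubly bonded to C2, and C2 is doubly bonded to C6, a methylene end. C2-C6 rises to a double bond, and O3-S7 rises to a double bond. C1-C2, a triple bond in the reactant, is a double bond in the product. At the transition state, C1, C2, C6, O3 and S7 form a ring of five atoms.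

Both levels are run on one set of geometries, from B3LYP-D3(BJ)/def2-SVP; each reaction energy is taken between the reactant and the product, each at its lowest located minimum; the comparison is of electronic energies in the gas phase. The reaction energy of this step is -8.6 kcal/mol at M06-2X/def2-TZVP, -12.0 kcal/mol at ωB97M-V/def2-TZVP: the reaction energy shifts by -3.4 kcal/mol. Among the 78 steps counted for this class, the shift has its median at -3.1 kcal/mol; -3.6 kcal/mol to -2.5 kcal/mol holds eight of ten; this step is among those counted and lies inside that span. For a further step of this class, the estimate of the reaction energy at ωB97M-V/def2-TZVP is the value at M06-2X/def2-TZVP less 3.1 kcal/mol, with a margin of 0.6 kcal/mol (how far that span reaches from its median); such a margin covers the move from one level to the other and says nothing of the error left at the second. This step by the rule: -8.6 kcal/mol less 3.1 kcal/mol comes to -11.7 kcal/mol, where ωB97M-V/def2-TZVP gives -12.0 kcal/mol; the two values lie 0.3 kcal/mol apart, inside the margin.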